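Question: for the ring closure `C[C:7](O[C:1](N)=[O:5])=[C:6](C)C>>C[C@@:7]12O[C@:1]1(N)[O:5][C:6]2(C)C`, follow the changing bonds along the reaction path and state where the transition state lies and how high the barrier is.

Two bonds have to be made. C1-C7 forms and C6-O5 forms. No bond of the drawn reactant is broken outright. C7-C6 is drawn double in the reactant and drops to a single bond, and C1-O5 is drawn double in the reactant and drops to a single bond. The reactant is `C[C:7](O[C:1](N)=[O:5])=[C:6](C)C`. In it C7 is one end of a carbon-carbon double bond, carries a methyl group and is joined through an oxygen atom to C1. C6 is the other end of that double bond and carries two methyl groups. C1 is the carbonyl carbon, bonded to the linking oxygen, to an amino group and to O5. The product is `C[C@@:7]12O[C@:1]1(N)[O:5][C:6]2(C)C`. In it C1 and C7 are bonded directly, so a ring of three atoms closes from C1, C7 and the linking oxygen. O5 is bonded to C6, so a ring of four atoms closes from C1, O5, C6 and C7. The two rings share C1 and C7. The four reacting atoms are those of the four-membered ring, and they make up the ring of the transition state.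

Three questions are open. Where do the atoms of the two new bonds stand at the start of the stretch in which the bonds change, and what is the energy there? Where in that stretch does the transition state lie? Which of the two new bonds has come further at the transition state?

Two conventions come in here. For the energies, barriers are counted from the minimum at the reactant end of the path; unless something else is named they are given in electronic energy, in the gas phase, at B3LYP-D3(BJ)/def2-SVP. For the bonds, bond orders are Wiberg bond orders in the IAO basis and charges are IAO charges.

The walk begins at the reactant end, and the things to look at are the two distances between atoms that are to be joined. The calculation gives that at 1% of the stretch of the path in which the bonds change the electronic energy at B3LYP-D3(BJ)/def2-SVP in the gas phase is 47.7 kcal/mol above the minimum at the reactant end of the path, with C1-C7 at 1.99 Å (bond order 0.07), C6-O5 at 2.37 Å (0.03).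

The next thing to look at is the same pair of contacts around the middle of the stretch, again with their bond orders and the energy. According to the calculation, at 50% of that stretch the energy is 79.3 kcal/mol, with C1-C7 at 1.61 Å (bond order 0.61), C6-O5 at 2.10 Å (0.34).

Where does the top of the path lie relative to this point? The calculation finds that the transition state lies at 48% of the stretch of the path in which the bonds change, and judged by how far the bond changes have come, the transition state is central.

Do the two new bonds stand equally there? In the calculation, at the transition state, C1-C7 is further along than C6-O5. Each bond also has its own midpoint on the path: C1-C7 reaches half of its change at 41% of the stretch of the path in which the bonds change, and C6-O5 reaches half of its change at 56% of that stretch. As to the shape of the whole change, along the path the bonds change in one stage.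

What remains is the height of the climb. The path itself yields a barrier of 79.4 kcal/mol in electronic energy above the minimum at the reactant end of the path at B3LYP-D3(BJ)/def2-SVP in the gas phase. A single-point energy on the same geometries yields a barrier of 77.6 kcal/mol in electronic energy above the minimum at the reactant end of the path at ωB97M-V/def2-TZVP//B3LYP-D3(BJ)/def2-SVP in the gas phase.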